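`[Au+:1]<-1(<-[C:4]2N(C(C)=C(N2C)C)C)<-[C:5](C)#[C:2]1c1cn(c(nc1[NH2:3])=O)/C=C1\C(CO)(CO)C1`

Beside the gold atom Au1 sit C4, a carbon of an imidazole-derived ring, and the alkyne carbons C2 and C5, as the step shows: `[Au+:1]<-1(<-[C:4]2N(C(C)=C(N2C)C)C)<-[C:5](C)#[C:2]1c1cn(c(nc1[NH2:3])=O)/C=C1\C(CO)(CO)C1>>[Au:1]([C:2]1c2c([NH2+:3][C:5]=1C)nc(n(c2)/C=C1/CC1(CO)CO)=O)<-[C:4]1N(C)C(C)=C(N1C)C`

The ligands on Au1 at the start include a tetramethyl imidazolylidene carbene. Energies and coordinates were taken from OrbMol v2, which is a neural network potential. Arrows mark atoms through which ligands lend electrons to the metal, and neighbouring carbons with arrows are held side-on as one unit. At the start, then, C4 holds Au1 on one side, and the alkyne C2-C5 holds it side-on.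

The alkyne links a methyl group on C5 to a pyrimidinone ring on C2. The amino nitrogen N3 sits on the ring carbon adjacent to the one bearing C2. A ring nitrogen of the pyrimidinone carries an alkene that leads to a cyclopropane ring with its hydroxymethyl groups.

What happens here is the attack of an ortho heteroatom on an aryl alkyne bound to gold. Here the heteroatom is N3, and the alkyne is the C2-C5 unit. As drawn, C5-N3 forms while Au1-C5 breaks. In the end form, C2, C5, N3 and the ring carbons between them make a new ring fused to the pyrimidinone, and Au1 sits on C2 and C4. The cyclopropane ring, its hydroxymethyl groups and the carbene ring keep their atoms from start to end. The system holds one positive charge in all, with no counterion.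

The drawing leaves the shape of the passage open. How far apart are C5 and N3 as the new ring forms, and how far does Au1 travel from C5? C5-N3 is 2.22 Å in the transition state and 1.53 Å in the product form. In the reactant form Au1-C5 is 2.23 Å, at the saddle point 2.88 Å, in the product form 3.13 Å.

Does Au1 keep its hold on C2 as it parts from C5? Au1-C2 is 2.26 Å in the reactant form, 2.08 Å at the transition state and 2.05 Å in the product form.

What becomes of the alkyne unit? C2-C5 goes from 1.23 Å through 1.27 Å in the transition structure to 1.34 Å. The angle Au1-C2-C5 moves from 73° through 117° in the transition state to 134°.

What of the line through the metal? The angle C4-Au1-C2 is 171° at the saddle point and 172° in the product form.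

The energies come next. OrbMol v2 aims to copy ωB97M-V/def2-TZVPD; a small network trained at this level on like steps corrected the electronic energies. Zero-point energy is left out of the electronic energies. Barriers count from the starting form, in gas-phase electronic energy, save where noted. The forward passage carries a barrier of 22.7 kcal/mol in electronic energy. The barrier rests on one initial conformer.

Where does the end of the step stand against its start? Counted from the start, the final form is 5.1 kcal/mol higher in electronic energy. The same summit gives a barrier that comes to 17.6 kcal/mol in electronic energy for the way back. Thermal terms come from the uncorrected potential. The free energy profile gives 24.7 kcal/mol as the free energy of activation at 298 K and one atmosphere (low modes after Grimme). In free energy at 298 K, the end minus the start is 10.0 kcal/mol.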